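`Fc1cccc([N:5]=[N+:6]=[N-:7])c1.N#CC[CH:2]=[CH2:3]>>N#CC[C@H:2]1[N:7]=[N:6][N:5](c2cccc(F)c2)[CH2:3]1`

`Fc1cccc([N:5]=[N+:6]=[N-:7])c1.CO[CH:2]=[CH2:3]>>CO[C@H:2]1[N:7]=[N:6][N:5](c2cccc(F)c2)[CH2:3]1`

The two reactions drawn here belong to one class: read from left to right, each is a 1,3-dipolar cycloaddition of an azide to an alkene.

The single change between the two structures lies on C2 of the alkene, an atom that gains a new bond in the reaction: the cyanomethyl member carries a cyanomethyl group there, the methoxy member a methoxy group. The azide is the same molecule in both reactions, a benzene ring with fluorine on one carbon and the azide chain on the carbon meta to it. Within that chain, N5 is bonded to the ring, N6 stands in the middle and N7 is the terminal nitrogen. The alkene of the cyanomethyl member is allyl cyanide, in which a methylene links C2 to the cyano group; that of the methoxy member is methyl vinyl ether, in which the oxygen of the group is bonded directly to C2. In each alkene, C3 is the unsubstituted methylene end of the double bond. In both reactions two bonds form, N5-C3 and N7-C2, and the drawing shows none breaking. C3-C2 drops to a single bond, and so does N5-N6. Each product is a five-membered ring of N5, N6, N7, C2 and C3, a triazoline in which N6 and N7 are joined by a double bond as drawn. N5 bears the fluorophenyl ring, C3 is a ring methylene, and C2 is a stereocentre bearing a hydrogen and the varied group.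

For either member a barrier is the height above the separated molecules; two barriers that lie 1.0 kcal/mol or less apart count as too close to call; both levels use one set of geometries, optimised at B3LYP-D3(BJ)/def2-SVP; all barriers here are electronic energies in the gas phase.

The cyanomethyl member comes to a barrier of 20.4 kcal/mol at B3LYP/def2-SVP, the methoxy member to one of 22.9 kcal/mol; between the two lies a gap of 2.5 kcal/mol, the cyanomethyl member being the lower.

At B3LYP-D3(BJ)/def2-SVP the calculation gives 12.3 kcal/mol for the cyanomethyl member and 17.3 kcal/mol for the methoxy member; the cyanomethyl member's is the lower by 5.0 kcal/mol.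

Set against B3LYP/def2-SVP, B3LYP-D3(BJ)/def2-SVP moves the cyanomethyl member's barrier by -8.1 kcal/mol and the methoxy member's by -5.6 kcal/mol; the methoxy member's barrier less the cyanomethyl member's makes a gap of +2.5 kcal/mol before the change and of +5.0 kcal/mol after, a move of 2.5 kcal/mol.

Across 648 counted pairs of 640 reactions in this class, barriers move by 7.5 kcal/mol in the median, gaps by 0.6 kcal/mol, each taken without its sign; in eight of ten pairs the gap moves by 1.2 kcal/mol at most; the order that is called at B3LYP/def2-SVP, in 355 pairs, stands at B3LYP-D3(BJ)/def2-SVP in 294, is turned round in 1 and is too close to call in 60; this pair is among those counted.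

For a further pair of this class, carry the gap over from B3LYP/def2-SVP to B3LYP-D3(BJ)/def2-SVP unchanged and allow 1.2 kcal/mol, which covers eight cases of ten; a barrier by itself moves by 7.5 kcal/mol in the median, at least twice as far as a gap (0.6 kcal/mol); these numbers leave aside how near either level comes to the truth.

With 2.5 kcal/mol, the move of this pair's gap lies beyond the allowance of 1.2 kcal/mol; the cyanomethyl member has the lower barrier at B3LYP/def2-SVP and at B3LYP-D3(BJ)/def2-SVP alike: the order holds.

How often such an estimate holds was counted on some computed cases of the class; for further cases it may hold less often.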